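The step drawn as `FC(CCOc1cc(-c2c(n(-c3cnccc3)cc(c2)-c2[c:9]([nH:4]c(=O)[nH]c2)=[O:7])=O)cc(Cl)c1)(F)F.[OH2:2]>>C(CC(F)(F)F)Oc1cc(cc(Cl)c1)-c1cc(-c2[c:9]([n:4]c(=O)[nH]c2)[OH:7])cn(c1=O)-c1cccnc1.[OH2:2]` makes two new bonds, O7-H2 and H4-O2, and breaks two, N4-H4 and H2-O2. As drawn, the step is a proton shift from a nitrogen to the oxygen of the carbonyl group beside it, with water carrying the proton.

What surrounds these atoms? N4 carries H4 and stands in a six-membered ring, between C9 and a second carbonyl carbon. C9 holds O7 by a double bond, and its other ring neighbour bears another six-membered ring. The water supplies O2, which carries H2 in the reactant and the former H4 in the product. So the water hands H2 to O7 and receives H4 from N4.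

How long are the two bonds that have to break, and how long are the two new ones once made? The computation shows N4-H4 at 1.02 Å at the reactant end of the path and an H2-O2 distance of 0.97 Å at the start of the path. For the new bonds it has O7-H2 of length 0.99 Å at the path's end and an H4-O2 distance of 0.98 Å at the product end.

What do the four distances look like at the saddle point? Is H2 nearer O7 or O2, and is H4 nearer N4 or O2? The saddle point has lengths of 1.24 Å for O7-H2 and 1.17 Å for H4-O2 and 1.34 Å for N4-H4 and 1.19 Å for H2-O2. Of the two new bonds, which is the shorter there? H4-O2 in the transition structure, 1.17 Å, is shorter than O7-H2, 1.24 Å.

How far has each bond changed at this point? Wiberg bond orders were computed with GFN2-xTB. The forming bonds show O7-H2 with a bond order of 0.38 in the transition state and H4-O2 with a bond order of 0.52. The breaking bonds show N4-H4 with a bond order of 0.35 and H2-O2 with a bond order of 0.46.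

The drawn structures also differ at C9: O7 is doubly bonded to it in the reactant and singly bonded in the product, where O7 carries the former H2. What do C9-O7 and C9-N4 show at the saddle point? Here C9 has C9-O7 with a bond order of 1.39 at the transition state and C9-N4 with a bond order of 1.33.

How high is the barrier, and where does the step lie once the hydrogens have changed places? Geometries and energies rest on a neural network potential named OrbMol v2. The potential was trained to match ωB97M-V with def2-TZVPD. Each electronic energy holds a correction from a small network taught on related steps at the potential's target DFT level. Gas-phase electronic energy is meant, counted from the complex of both partners. This proton shift has a barrier that comes to 20.1 kcal/mol. Beside it stands a reaction energy of 9.5 kcal/mol from the first minimum to the last, the products lying together as one complex. The start is one located arrangement of the partners, in one conformer, which need not be the lowest. Electronic energies hold no zero-point energy, while a hydrogen moves in this step.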